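`c1cc([C@H:7]([CH:1]=[CH2:4])[S:3][C:9]#[N:6])co1`

Six atoms, S3, C9, N6, C4, C1 and C7, make up the ring in which the bonds change at the saddle point of this step: `c1cc([C@H:7]([CH:1]=[CH2:4])[S:3][C:9]#[N:6])co1>>c1cc(/[CH:7]=[CH:1]/[CH2:4][N:6]=[C:9]=[S:3])co1`. As drawn, from left to right, this step is a [3,3]-sigmatropic rearrangement of an allylic cyanate or thiocyanate to an isocyanate or isothiocyanate.

On the left, C7 carries the furan ring and is bonded to S3 and to C1. C1 and C4 share a double bond, and S3 is bonded to C9, which is triply bonded to N6. On the right, the chain runs from the furan ring through C7, C1 and C4 to N6, and then on to C9 and S3. N6-C4 forms and S3-C7 breaks. C1-C4 drops to a single bond, while C7-C1 rises to a double bond and C9-S3 rises to a double bond. N6-C9, drawn triple on the left, is drawn double on the right.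

The reactant, the saddle point and the product were optimised at B3LYP-D3(BJ)/def2-SVP, and every other level here is a single point on those geometries. How high is the barrier at each level? What reaction energy does each level give? By how much does each barrier differ from the one at the geometry's own level?

The setting, unless another is named: electronic energy, B3LYP-D3(BJ)/def2-SVP, the gas phase, with a barrier measured from the reactant at its lowest located minimum. For the step as drawn, the barrier in electronic energy above the reactant at its lowest located minimum in the gas phase, always with the saddle point and the minima on both sides as optimised at B3LYP-D3(BJ)/def2-SVP, comes to 11.6 kcal/mol at B3LYP-D3(BJ)/def2-SVP, 12.1 kcal/mol at B3LYP-D3(BJ)/def2-TZVP, 20.7 kcal/mol at M06-2X/6-311+G(d,p), 19.9 kcal/mol at M06-2X/6-31G(d), 16.0 kcal/mol at PBE0-D3(BJ)/def2-TZVP and 20.0 kcal/mol at ωB97X-D/def2-SVP.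

Now the reaction energies, in the same order of levels. The geometry's own level yields a reaction energy of -16.8 kcal/mol at B3LYP-D3(BJ)/def2-SVP in the gas phase, in electronic energy, between the reactant and the product, each at its lowest located minimum. The first single point yields a reaction energy of -11.9 kcal/mol at B3LYP-D3(BJ)/def2-TZVP//B3LYP-D3(BJ)/def2-SVP in the gas phase, in electronic energy, between the reactant and the product, each at its lowest located minimum. The next one yields a reaction energy of -13.5 kcal/mol at PBE0-D3(BJ)/def2-TZVP//B3LYP-D3(BJ)/def2-SVP in the gas phase, in electronic energy, between the reactant and the product, each at its lowest located minimum. The same two structures then carry a reaction energy of -12.0 kcal/mol at M06-2X/6-31G(d)//B3LYP-D3(BJ)/def2-SVP in the gas phase, in electronic energy, between the reactant and the product, each at its lowest located minimum. Next comes a reaction energy of -10.0 kcal/mol at M06-2X/6-311+G(d,p)//B3LYP-D3(BJ)/def2-SVP in the gas phase, in electronic energy, between the reactant and the product, each at its lowest located minimum. The final single point yields a reaction energy of -16.8 kcal/mol at ωB97X-D/def2-SVP//B3LYP-D3(BJ)/def2-SVP in the gas phase, in electronic energy, between the reactant and the product, each at its lowest located minimum.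

The barriers now stand one at a time beside that of the geometry's own level. Beginning with the same functional name, set against B3LYP-D3(BJ)/def2-SVP, B3LYP-D3(BJ)/def2-TZVP//B3LYP-D3(BJ)/def2-SVP moves the barrier, counted from the reactant at its lowest located minimum, by 0.5 kcal/mol: the two values count as about the same; both barriers are in electronic energy in the gas phase. Next, set against B3LYP-D3(BJ)/def2-SVP, PBE0-D3(BJ)/def2-TZVP//B3LYP-D3(BJ)/def2-SVP raises the barrier, counted from the reactant at its lowest located minimum, by 4.4 kcal/mol; both barriers are in electronic energy in the gas phase. Then, set against B3LYP-D3(BJ)/def2-SVP, M06-2X/6-31G(d)//B3LYP-D3(BJ)/def2-SVP raises the barrier, counted from the reactant at its lowest located minimum, by 8.3 kcal/mol; both barriers are in electronic energy in the gas phase. The next single point brings a further entry: set against B3LYP-D3(BJ)/def2-SVP, M06-2X/6-311+G(d,p)//B3LYP-D3(BJ)/def2-SVP raises the barrier, counted from the reactant at its lowest located minimum, by 9.1 kcal/mol; both barriers are in electronic energy in the gas phase. Finally, set against B3LYP-D3(BJ)/def2-SVP, ωB97X-D/def2-SVP//B3LYP-D3(BJ)/def2-SVP raises the barrier, counted from the reactant at its lowest located minimum, by 8.4 kcal/mol; both barriers are in electronic energy in the gas phase.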